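`C[c:10]1[n:3][n:5][cH:11][n:1][n:9]1.CC(=O)O[CH:8]=[CH2:6]`

A methyl group stands on C10 of the azine ring and a hydrogen on C11; these two ring carbons are joined through N3 and N5 on one side and through N1 and N9 on the other. In the alkene, C8 carries a hydrogen and the oxygen of the acetate group, and C6 is a methylene end. The step as drawn is `C[c:10]1[n:3][n:5][cH:11][n:1][n:9]1.CC(=O)O[CH:8]=[CH2:6]>>CC(=O)O[C@@H:8]1[C@H:11]2[N:5]=[N:3][C@:10](C)([N:9]=[N:1]2)[CH2:6]1`.

As drawn, from left to right, this step is a Diels-Alder reaction of an azine with an alkene.

What are the two molecules? The azine is a methyl tetrazine: a ring of six atoms, four of them nitrogen and two of them carbon, with the nitrogens in two adjacent pairs, N3 with N5 and N1 with N9. The alkene is vinyl acetate. Its carbonyl group stands beyond the oxygen on C8, and none of its bonds is on the list of changes.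

Which atoms become newly joined? The methylene end meets the carbon with the methyl group: C10-C6 forms. The carbon with the acetate group meets the carbon with the hydrogen: C11-C8 forms.

What becomes of the bonds already there? C6-C8 drops to a single bond. In the ring, C10-N3, C10-N9, N1-C11 and N5-C11 each drop to a single bond, while N3-N5 and N9-N1 each rise to a double bond. No bond breaks, and no atom leaves.

What is new in the product? It is one bicyclic molecule. C10 and C11 are its bridgeheads, linked by three bridges of two atoms each: N3-N5, N9-N1 and C6-C8. Each bridgehead now has four single bonds, and the acetate group stands on the carbon bridge at C8.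

Counted from the separated molecules; in this class two molecules meet at the saddle point; all at B3LYP-D3(BJ)/def2-SVP, geometries and harmonic frequencies too, as ideal gases at 298.15 K and 1 atm each.

From electronic to Gibbs free energy a barrier adds three changes: zero-point energy, thermal enthalpy, and entropy times minus the temperature.

The barrier goes from 10.1 kcal/mol in electronic energy to 26.4 kcal/mol in free energy: by +16.3 kcal/mol.

Two molecules become one unit at the saddle point, so free motion turns into vibration: the entropy term alone comes to +15.5 kcal/mol.

223 reactions counted for the class: a median correction of +16.0 kcal/mol, four in five between +15.1 kcal/mol and +17.0 kcal/mol; here it lies inside that range.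

A margin of 1.0 kcal/mol around the electronic barrier plus 16.0 kcal/mol took in at least four in five of these reactions: keep it for a further reaction.

10.1 kcal/mol plus 16.0 kcal/mol makes 26.1 kcal/mol; computed: 26.4 kcal/mol; the gap, 0.3 kcal/mol, lies inside the margin.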